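`C[C:2](Cl)=[C:5]=O.CC(C)[CH:3]=[C:7]=O`

A single group separates the two reactions: C2 carries a chlorine atom in the chloro member, `C[C:2](Cl)=[C:5]=O`, and an ethyl group in the ethyl member, `CC[C:2](C)=[C:5]=O`, and a methyl group stays on C2 in both. The partner is the same molecule each time, `CC(C)[CH:3]=[C:7]=O`. In both members C2-C7 and C5-C3 form, while C2-C5 and C3-C7 each drop to a single bond. The products are the four-membered rings `CC(C)[C@H]1C(=O)[C@@](C)(Cl)C1=O` and `CC[C@]1(C)C(=O)[C@H](C(C)C)C1=O`, each with two carbonyl groups in the ring. The varied group stands directly on a reacting atom, one that gains a bond. What does the exchange of ethyl for chlorine do to the barrier? How far has each new bond come at each transition state? What do the charges on the reacting carbons show, and where does each step end?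

Unless something else is named, an energy here is an electronic energy at ωB97M-V/def2-TZVP on geometries from B3LYP-D3(BJ)/def2-SVP in the gas phase, and a barrier is counted from the separated molecules. In the calculation, going from the ethyl member to the chloro member raises the barrier in electronic energy above the separated molecules at ωB97M-V/def2-TZVP//B3LYP-D3(BJ)/def2-SVP in the gas phase by 4.2 kcal/mol, from 15.4 kcal/mol to 19.6 kcal/mol.

The two transition states come next. By bond order is meant the Wiberg bond order in the IAO basis, by charge the IAO charge, at B3LYP-D3(BJ)/def2-SVP. As for their place on the path, the transition state is early in both members. The varied group stands on C2. The bond to ask about now is C2-C7, which ties that atom to the partner. How far has it come? The share of its change in bond order that C2-C7 has made at the transition state of the ethyl member, 66%, is larger than that at the transition state of the chloro member, 51%. Within each member, at the transition state of the ethyl member, C2-C7 is further along than C5-C3, and C2-C7 is further along than C5-C3 at the transition state of the chloro member. The second new bond, C5-C3, joins the carbonyl carbon of the varied molecule to the carbon of the partner that bears the isopropyl group. The two members are about the same in the share of its change in bond order that C5-C3 has made and the charge on C3, all at the transition state.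

The atom that carries the group has a charge of its own to compare: the charge on C2 at the transition state of the ethyl member, -0.08 e, is more positive than that at the transition state of the chloro member, -0.11 e. At C5 and C7, each bonded to oxygen, the charge on C5 at the transition state of the chloro member, 0.48 e, is more negative than that at the transition state of the ethyl member, 0.51 e, and the charge on C7 at the transition state of the ethyl member, 0.29 e, is more negative than that at the transition state of the chloro member, 0.32 e.

Where does each step end? The reaction energy in electronic energy between the separate, relaxed molecules of the two sides at ωB97M-V/def2-TZVP//B3LYP-D3(BJ)/def2-SVP in the gas phase for the chloro member, -34.8 kcal/mol, is lower than that for the ethyl member, -32.3 kcal/mol. On the geometries' own functional and basis, the pair reads as follows in the computed energies: the barrier in electronic energy above the separated molecules at B3LYP-D3(BJ)/def2-SVP in the gas phase for the ethyl member, 11.6 kcal/mol, is lower than that for the chloro member, 14.9 kcal/mol.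

Does the progress of C2-C7 at the transition state go along with the barrier in this pair?

In this pair the lower barrier in electronic energy above the separated molecules at ωB97M-V/def2-TZVP//B3LYP-D3(BJ)/def2-SVP in the gas phase goes with the larger share of its change in bond order that C2-C7 has made at the transition state.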